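How far, and which way, is the barrier of this step corrected, and what margin do I keep for a further step of its kind?

We start with the ring of atoms in which the bonds change, and the reaction as drawn holds it: `C/[CH:2]=[C:5](\N)[CH:1]=[CH2:6]>>C[C@H:2]1[CH2:6][CH:1]=[C:5]1N`. This step is classed by the bonds that change in it: a carbon-carbon bond forms, a carbon-carbon single bond becomes a double bond and two carbon-carbon double bonds become single bonds; the other members are steps that start from one molecule, taken from a public data set and computed anew, that share this pattern. Of a structure only the changing bonds, and which of them have an atom in common, decide on membership; 10 non-hydrogen atoms is the largest member's size.

At the saddle point the reacting atoms C2, C5, C1 and C6 form a ring of four atoms. The reactant is an open-chain diene of five carbons, its two double bonds, C2-C5 and C1-C6, joined through the single bond C5-C1. C6 is the methylene end of the chain and C1 carries one hydrogen. C5 carries the amino group, and C2, at the other end of the diene, carries one hydrogen and the methyl group. Between the two diene ends, C2 and C6, the new C2-C6 bond forms; C2-C5 drops to a single bond, C5-C1 rises to a double bond and C1-C6 drops to a single bond. The product holds a new four-membered carbon ring, a cyclobutene with the amino group on its double bond, and C2 is now a stereocentre.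

In this class one molecule passes through the saddle point; level, geometries and harmonic frequencies: B3LYP-D3(BJ)/def2-SVP, gas phase; both barriers count from the minimum at the reactant end of the path. A barrier with zero-point energy is the electronic barrier plus the change in the energy that vibrations retain at absolute zero. This step's barrier goes from 40.4 kcal/mol in electronic energy to 39.3 kcal/mol with zero-point energy: by -1.1 kcal/mol. -1.3 kcal/mol is the median correction over 344 of the class's steps, and -1.8 kcal/mol to -0.8 kcal/mol holds four in five of them; the step told here lies inside that range. With 1.3 kcal/mol taken off, the electronic barrier met the barrier with zero-point energy within 0.5 kcal/mol in at least four of five counted steps; the same serves for a further step of the class. On this step the rule predicts 39.1 kcal/mol, the calculation finds 39.3 kcal/mol, 0.2 kcal/mol away, inside the margin.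

How often such an estimate holds was counted on some computed cases of the class; for further cases it may hold less often.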